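Draw the bromo case first: `CC(C)[C:1]#[N+:6][O-:8].Br[C:4]#[CH:5]>>CC(C)[c:1]1[n:6][o:8][c:4](Br)[cH:5]1`. The methoxy case is the same sketch with one swap: `CC(C)[C:1]#[N+:6][O-:8].CO[C:4]#[CH:5]>>CO[c:4]1[o:8][n:6][c:1](C(C)C)[cH:5]1`. An isopropyl group sits on C1 of the nitrile oxide in both drawings, and C5 of the alkyne carries a hydrogen in both. The group that changes sits right on C4, an atom that gains a bond: bromine in one member, a methoxy group in the other. Two bonds form, C1-C5 and O8-C4, and each joins one end of the nitrile oxide to one end of the alkyne. The new ring holds five atoms: C1, N6, O8, C4 and C5.

From the structures alone, the forecaster reasoned that the methoxy group would act as a strong donor. It expected that group to push electron density onto C5 and to raise the alkyne's highest occupied orbital. The forecaster argued that C5 would then meet the electrophilic C1 with a good polarity match. Bromine was thought to polarize the alkyne the same way to a lesser degree. The forecaster judged that electronic effects would settle the comparison. The forecaster expected the methoxy member to have the lower barrier, and it guessed a size for the gap.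

Unless something else is named, an energy here is an electronic energy at ωB97M-V/def2-TZVP on geometries from B3LYP-D3(BJ)/def2-SVP in the gas phase and a barrier is counted from the separated molecules. The blind forecast that the methoxy member would have the lower barrier holds: the barrier in electronic energy above the separated molecules at ωB97M-V/def2-TZVP//B3LYP-D3(BJ)/def2-SVP in the gas phase for the bromo member, 15.1 kcal/mol, is higher than that for the methoxy member, 13.2 kcal/mol. On the size of the gap, the blind forecast of 2.0 kcal/mol for the gap by which the methoxy member would lie below the other, both barriers taken in electronic energy above the separated molecules at ωB97M-V/def2-TZVP//B3LYP-D3(BJ)/def2-SVP in the gas phase, came out 0.1 kcal/mol too large, which counts as a hit. In the calculation, the barrier in electronic energy above the separated molecules at ωB97M-V/def2-TZVP//B3LYP-D3(BJ)/def2-SVP in the gas phase of the bromo member lies 1.9 kcal/mol above that of the methoxy member.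

Now to the transition states themselves. Charges are IAO charges and bond orders are Wiberg bond orders in the IAO basis, at B3LYP-D3(BJ)/def2-SVP. The transition state is early in both members. The two members are about the same in the share of its change in bond order that C1-C5 has made, the share of its change in bond order that O8-C4 has made and the charge on C1, all at the transition state.

The swap was made on C4. The bond to ask about now is O8-C4. At its carbon end, the charge on C4 at the transition state of the methoxy member, 0.19 e, is more positive than that at the transition state of the bromo member, -0.15 e. Then comes the other new bond, C1-C5. At its alkyne end, the charge on C5 at the transition state of the bromo member, -0.25 e, is more positive than that at the transition state of the methoxy member, -0.33 e.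

Where the step ends is the next question. The reaction energy in electronic energy between the separate, relaxed molecules of the two sides at ωB97M-V/def2-TZVP//B3LYP-D3(BJ)/def2-SVP in the gas phase for the bromo member, -87.6 kcal/mol, is higher than that for the methoxy member, -94.6 kcal/mol. One more pair of barriers belongs here. The barrier in electronic energy above the separated molecules at B3LYP-D3(BJ)/def2-SVP in the gas phase for the bromo member, 11.0 kcal/mol, is higher than that for the methoxy member, 7.8 kcal/mol.

That leaves the oxygen end of O8-C4. The charge on O8 at the transition state of the methoxy member, -0.39 e, is more negative than that at the transition state of the bromo member, -0.32 e. Does the barrier go along with the charge on O8 at the transition state?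

In this pair the lower barrier in electronic energy above the separated molecules at ωB97M-V/def2-TZVP//B3LYP-D3(BJ)/def2-SVP in the gas phase goes with the more negative charge on O8 at the transition state.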